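Which groups sit on the reacting atoms? The step as drawn is `[CH:7]#[N+:4][NH-:9].CNC(=O)[CH:2]=[CH2:6]>>CNC(=O)[C@H:2]1[CH:7]=[N:4][NH:9][CH2:6]1`.

The step drawn here, read from left to right, is a 1,3-dipolar cycloaddition of a nitrile imine to an alkene.

What does the nitrile imine carry? Nothing beyond hydrogen. In `[CH:7]#[N+:4][NH-:9]`, C7 bears one hydrogen and is joined by a triple bond to N4. N4 holds the formal positive charge and bears no hydrogen. N9, bonded to N4, holds the formal negative charge and bears one hydrogen. Neither end of this open chain of three heavy atoms has a carbon substituent.

And what does the alkene carry? In `CNC(=O)[CH:2]=[CH2:6]`, the double bond lies between C2 and C6. C6 is a methylene end with two hydrogens and no other group. C2 bears one hydrogen and the carbonyl carbon of an amide group, whose nitrogen carries one methyl group and one hydrogen. The amide group is therefore attached directly to one of the two alkene carbons.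

Which bonds change between the labelled atoms? Two bonds form. C7-C2 joins the carbon end of the nitrile imine to the alkene carbon that bears the amide group, and N9-C6 joins the nitrogen end to the methylene end. C2-C6 drops to a single bond. C7-N4, a triple bond on the left, stands as a double bond on the right.

What is new in the product? `CNC(=O)[C@H:2]1[CH:7]=[N:4][NH:9][CH2:6]1` holds a new ring of five atoms: C2, C7, N4, N9 and C6. C2 bears the amide group and one hydrogen, with one defined configuration as drawn. C6 is a ring methylene, C7 bears one hydrogen, N9 is a neutral ring nitrogen with one hydrogen, and N4 bears none.

On geometries from B3LYP-D3(BJ)/def2-SVP throughout: electronic energies in the gas phase, with barriers from the complex of the two partners. Counted from the separated molecules this step's barrier at B3LYP-D3(BJ)/def2-SVP is 1.6 kcal/mol: the two first bind to a complex 9.8 kcal/mol below them, and it is from that complex that the climb to the saddle point starts; so the barriers here count from it. One caution: in a basis of this size each partner borrows the other's basis functions once the two are close, which lowers the complex and the transition state by a few kcal/mol against the separated molecules (basis-set superposition).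

0.0 kcal/mol: by so much this step's barrier moves from B3LYP-D3(BJ)/def2-SVP, 11.4 kcal/mol, to B3LYP-D3(BJ)/def2-TZVP, 11.4 kcal/mol. Among the 285 steps of its class computed alike the median move is +0.7 kcal/mol; between +0.1 kcal/mol and +1.5 kcal/mol lie eight of ten: this step lies under the lower end of that span. In eight of ten or more of these steps the class's median, added to the barrier at B3LYP-D3(BJ)/def2-SVP, gave the barrier at B3LYP-D3(BJ)/def2-TZVP to within 0.8 kcal/mol: on a next step of the class computed alike allow for that much. For this step the sum is 12.1 kcal/mol and the barrier at B3LYP-D3(BJ)/def2-TZVP 11.4 kcal/mol: 0.7 kcal/mol apart, within the allowance; that allowance is the span's longer side: a step can lie beyond the nearer end of the span and within the allowance; with nothing added the two barriers lie 0.0 kcal/mol apart; this step is itself among the 285 steps counted.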